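A: Start with what the forecaster had: the structures, the bonds that change and the question. It had no number from the calculation. As drawn, the step is `[c:2]1(n(C)c2c(cccc2Br)c1C1=Nc2c(/C1=N\OCCBr)cccc2)[O-:3].[Br:7][CH2:5]C=C>>c12c(cccc2)N=C(/C1=N/OCCBr)c1[c:2]([O:3][CH2:5]C=C)n(c2c(cccc12)Br)C.[Br-:7]`.

B: What can be read off those structures?

A: In the substrate O3 carries the formal negative charge and is bonded to C2. The ring nitrogen bears a methyl group, the benzo ring bears a bromine, and the oxime-type arm ends in a second alkyl bromide. In the allyl bromide C5 bears Br7. O3-C5 forms and C5-Br7 breaks, and the arm stays untouched in the drawn product.

The step is a halide displacement at carbon by an aryloxide.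

B: What did the forecaster make of the oxygen?

A: The forecaster reasoned that the charge on O3 would spread through C2 into the attached rings and their imine and oxime-type groups. It reasoned that this spread would make O3 a poorer nucleophile than a simple alkoxide and would raise the barrier.

B: What pulled against that?

A: The forecaster expected the vinyl group to stabilize the transition state at C5, and it thought bromide would be an excellent leaving group. It thought the loss of delocalization would be partly repaid in the neutral product. The forecaster concluded that these effects would offset one another in part.

B: How did it picture the transition state?

A: The forecaster reasoned that a stabilized nucleophile would give a transition state central to slightly late. It expected lengths for O3-C5 and C5-Br7 typical of a carbon center between an oxygen and a bromine.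

B: Then to the calculation. How high does the barrier lie?

A: The neural network potential OrbMol v2 produced the energies and structures. The measure is gas-phase electronic energy, from the two partners' complex, except where stated. For this step the computation gives a barrier of 19.8 kcal/mol. The blind forecast of 14.0 kcal/mol for the barrier ended up 5.8 kcal/mol too low. The barrier belongs to one starting conformer.

B: What does the saddle point look like?

A: GFN2-xTB gave charges and Wiberg bond orders. The saddle point has O3-C5-Br7 at 168° in the transition structure. Its bonds at O3 and C5 show a bond order of 0.31 for O3-C5 in the transition structure and a bond order of 0.41 for C5-Br7.

B: And C2-O3?

A: The computed structure shows a bond order of 1.37 for C2-O3.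

B: Now O3-C5 by distance.

A: The product has O3-C5 at 1.46 Å at the path's end. At the transition state the computed structure has O3-C5 measuring 1.99 Å in the transition state. The guess of 2.02 Å for O3-C5 proved 0.03 Å too long.

B: And the breaking bond, C5-Br7?

A: The reactant carries C5-Br7 of length 1.98 Å at the start of the path. The transition state has C5-Br7 at 2.55 Å at the transition state. The guess of 2.40 Å for C5-Br7 ended up 0.15 Å too short. The potential was fitted to ωB97M-V with def2-TZVPD.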